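`[C:1](=[O:2])([N:4]1[CH2:7][C@@H]2CN(C(c3ccccc3)=O)C[C@@H]2[CH2:6]1)[C:5](=O)[c:3]1c[nH]c2c(ncc(OC)c21)Cl`
`[C:11]([C:10](=[CH2:8])C)(=[O:9])[N:13]1[CH2:14]CN(c2ccc(C(c3c4ccc(cc4sc3-c3ccc(cc3)O)O)=O)cc2)C[CH2:12]1`

We start with a pyridine fused to a pyrrole; the pyridine ring bears a methoxy group and a chlorine, and the pyrrole carbon C3 carries the ketone carbon C5. C5 is bonded to the amide carbon C1, which holds O2 and N4. N4 belongs to a pair of pyrrolidine rings fused along a shared bond, and the far nitrogen of that pair bears a benzoyl group. We draw it here as molecule A: `[C:1](=[O:2])([N:4]1[CH2:7][C@@H]2CN(C(c3ccccc3)=O)C[C@@H]2[CH2:6]1)[C:5](=O)[c:3]1c[nH]c2c(ncc(OC)c21)Cl`

Beside it we place a benzothiophene with a hydroxy group on its benzene ring. Its thiophene ring carries a hydroxyphenyl group and a ketone, and that ketone leads to a benzene ring attached to a piperazine nitrogen. The opposite piperazine nitrogen, N13, is bonded to the amide carbon C11, which holds O9 and C10, and C10 carries a methyl group and the terminal alkene carbon C8. This is molecule B: `[C:11]([C:10](=[CH2:8])C)(=[O:9])[N:13]1[CH2:14]CN(c2ccc(C(c3c4ccc(cc4sc3-c3ccc(cc3)O)O)=O)cc2)C[CH2:12]1`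

Each shows a turn about the bond from carbon to nitrogen in a tertiary amide. In both drawings the amide nitrogen sits in a saturated ring, with a ring carbon on each flank, and the carbonyl carbon has a carbon neighbour. They part at the details: molecule A has a ketone carbon beside C1 and a pyrrolidine around N4, while molecule B has an alkene carbon beside C11 and a piperazine around N13. We take our numbers from one place throughout. The neural network potential OrbMol v2 supplied both energies and geometries.

We begin on the board with molecule A. Which ring carbon keeps company with the carbonyl oxygen? The side of O2 of molecule A is held by C6 in the form it leaves and by C7 in the form it reaches. The torsion angle O2-C1-N4-C6 of molecule A is about 0° in the form it leaves, 60° at the transition state and about 170° in the form it reaches. At the transition state the dihedral angle O2-C1-N4-C7 of molecule A comes to -60°; it is about 180° in the form it leaves and about 5° in the form it reaches. At the transition state C6 and C7 of molecule A straddle the carbonyl plane and lean toward O2. What happens along the axis itself? C1-N4 of molecule A is 1.35 Å in the form it leaves, 1.43 Å in the transition structure and 1.35 Å in the form it reaches. And at the nitrogen? At the transition state the angle sum at N4 of molecule A comes to about 335°; it is 360° in the form it leaves and 358° in the form it reaches. What does the carbonyl do meanwhile? C1-O2 of molecule A goes from 1.22 Å in the form it leaves to 1.20 Å at the saddle and to 1.22 Å in the form it reaches. C1-C5 of molecule A moves from 1.53 Å through 1.54 Å at the saddle point to 1.54 Å. In the form it leaves the twist about C5-C1 (zero when flat) of molecule A is about 80°, at the transition state about 55°, in the form it reaches about 70°.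

Now we put energies on the board. Gas-phase electronic energy is meant, counted from the starting minimum. We write down a climb of 18.5 kcal/mol to the saddle point for molecule A. A single starting conformer stands behind each barrier. The second minimum of molecule A sits 4.4 kcal/mol above the first. Beside that entry stands a return barrier of molecule A of 14.1 kcal/mol.

We move across to molecule B and its piperazine. The side of O9 of molecule B is held by C14 in the form it leaves and by C12 in the form it reaches. The drawing makes C14 and C12 of molecule B equivalent: the two ends differ only in how the rest is folded. The torsion angle O9-C11-N13-C12 of molecule B moves from about -165° through 61° at the transition state to about 0°. The torsion angle O9-C11-N13-C14 of molecule B is about 0° in the form it leaves, -60° at the transition state and about 165° in the form it reaches. At the saddle point C14 and C12 of molecule B straddle the carbonyl plane and lean toward O9. In the form it leaves C11-N13 of molecule B is 1.37 Å, at the transition state 1.44 Å, in the form it reaches 1.37 Å. The angle sum at N13 of molecule B reads about 330° at the transition state, against 358° in the form it leaves and 359° in the form it reaches. C10-C11 of molecule B turns as well on the way. The departure from flat about C10-C11 of molecule B reads about 0° at the transition state, against about 55° in the form it leaves and about 55° in the form it reaches. C11-C10 of molecule B keeps the value 1.50 Å from start to end. The energy column now gains a 13.3 kcal/mol barrier for molecule B. End minus start of molecule B is 0.0 kcal/mol, too little to call one the lower.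

We set the entries for the pair in adjacent columns. The barrier of molecule A is 5.2 kcal/mol higher than that of molecule B. We glance back at the drawings: ketone carbon against alkene carbon, pyrrolidine against piperazine. These are different molecules, so a gap in barrier need not come from the axis alone. We also note where the numbers trace back to. OrbMol v2 approximates ωB97M-V in def2-TZVPD. That leaves us the extent of the search to write down. One transition state was found per molecule, and others may exist.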